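What happens to the bonds in the step `CC[C:3](=[O:4])[CH2:8][B:9](OC)OC>>CC[C:3]([O:4][B:9](OC)OC)=[CH2:8]`, and what barrier does the calculation give for it on one set of geometries?

The reactant is a ketone whose carbonyl carbon C3 bears an ethyl group and the oxygen O4, and whose third neighbour on C3 is the methylene carbon C8. C8 carries two hydrogens and the boron atom B9. B9 has three neighbours: C8 and the oxygen atoms of two methoxy groups. O4 is bonded to C3 alone, by a double bond, and the chain that links O4 to B9 runs through C3 and C8. Neither drawn molecule holds a ring, and neither carries a formal charge; the two structures are isomers.

The step drawn here, read from left to right, is a 1,3-shift of boron from carbon to oxygen in an alpha-boryl ketone.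

Four bonds change, all of them among the atoms of that chain. B9-C8 breaks, and B9-O4 forms. C8-C3 rises to a double bond, and C3-O4 drops to a single bond. The ethyl group, the two methoxy groups and the two hydrogens on C8 stay where they are drawn, and each of them sits outside the list of changing bonds. New in the product is the carbon-carbon double bond, with C8 as a methylene end, and the oxygen link between C3 and B9. Boron now bears three oxygen atoms and its bond to carbon is gone, while C3 bears the ethyl group, O4 and the double bond to C8.

Gas phase, electronic energies, barriers from the reactant at its lowest located minimum; the geometries come from B3LYP-D3(BJ)/def2-SVP.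

This step's barrier reads 30.1 kcal/mol at B3LYP-D3(BJ)/def2-SVP and 31.2 kcal/mol at B3LYP-D3(BJ)/def2-TZVP, a move by +1.1 kcal/mol.

In its class, 59 steps computed alike, the same change comes to +1.4 kcal/mol in the median and to between +0.7 kcal/mol and +1.7 kcal/mol in eight of ten: this step lies inside that span.

Add the class's median to a barrier at B3LYP-D3(BJ)/def2-SVP: in eight of ten or more of these steps the sum lay within 0.7 kcal/mol of the barrier at B3LYP-D3(BJ)/def2-TZVP; on a next step of the class allow for as much.

This step's own sum, 31.5 kcal/mol, misses its barrier at B3LYP-D3(BJ)/def2-TZVP by 0.3 kcal/mol: within the allowance; taken as it is, the barrier at B3LYP-D3(BJ)/def2-SVP misses that at B3LYP-D3(BJ)/def2-TZVP by 1.1 kcal/mol; this step is itself among the 59 steps counted.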